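A: On seeing `[H]/N=C/[C:6](=[CH2:8])[CH2:3][CH2:1][NH2:5]`, the forecaster thought of a cyclic hydrogen shift that splits the chain. The drawn structures say this much: H5 leaves N5 and goes to the methylene carbon C8, and the link C3-C1 breaks. What comes out is `[H]/N=C/C(=C)C` and `C=N`. The reacting atoms make a ring of six.

B: How did it get from there to a barrier?

A: The forecaster reasoned that a hydrogen on nitrogen would be given up readily and that the growing carbon-nitrogen double bond would be strong. It reasoned that the new alkene would lie next to the imine group and would give the saddle point some delocalisation. Against that, the forecaster argued that a strong carbon-carbon single bond would still have to be cut in the same motion. The barrier was expected to come out under that of an all-carbon case of the same kind.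

B: And the geometry?

A: The forecaster pictured the moving hydrogen about midway between its two partners. The carbon-carbon bond was expected to be stretched a good deal, since the forecaster assumed that the heavy atoms would trail the hydrogen only slightly. The saddle point should, in the forecaster's view, be balanced between the two ends of the path.

B: Then to the optimised structures. Where does H5 begin?

A: The amine starts with N5-H5 measuring 1.02 Å at the reactant end of the path, and the saddle point has N5-H5 measuring 1.29 Å at the transition state. The forecast of 1.35 Å for N5-H5 came out 0.06 Å too long, which counts as a hit.

B: What about the other side of the hydrogen?

A: There the calculation finds C8-H5 measuring 1.39 Å, on the way to C8-H5 measuring 1.10 Å at the product end of the path.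

B: Now the chain.

A: It begins with C3-C1 measuring 1.55 Å at the reactant end of the path and reaches C3-C1 measuring 2.22 Å at the transition state. On that distance, the forecast of 2.15 Å for C3-C1 came out 0.07 Å too short, which counts as a hit.

B: Lengths are one gauge. How far have the bonds come electronically?

A: A word on terms: by bond order is meant the Wiberg bond order in the IAO basis, by charge the IAO charge, at B3LYP-D3(BJ)/def2-SVP. For the hydrogen, N5-H5 stands at 49% of its change in bond order at the transition state, and C8-H5 stands at 44% of its change in bond order. For the chain, C3-C1 stands at 60% of its change in bond order. By this measure C3-C1 is ahead of the hydrogen, so the guess that the heavy atoms would trail slightly does not hold.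

B: And over the three?

A: On average the three forming and breaking bonds stand at 51% of their change in bond order, with a synchronicity of 0.91 at the transition state. The path runs in one stage. As to where the saddle point lies, the blind forecast that the transition state would be central holds: this is a central transition state.

B: That leaves the energies. What is the convention?

A: Here the level is M06-2X/def2-TZVP//B3LYP-D3(BJ)/def2-SVP in the gas phase and the energies are given in electronic energy, unless something else is named; a barrier is counted from the minimum at the reactant end of the path. The fragmentation comes with a 14.3 kcal/mol reaction energy in electronic energy between the minima at the two ends of the path at M06-2X/def2-TZVP//B3LYP-D3(BJ)/def2-SVP in the gas phase.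

B: How high is the climb?

A: The computed path has a barrier of 49.6 kcal/mol in electronic energy above the minimum at the reactant end of the path at M06-2X/def2-TZVP//B3LYP-D3(BJ)/def2-SVP in the gas phase. The blind forecast of 44.0 kcal/mol for the barrier in electronic energy above the minimum at the reactant end of the path at M06-2X/def2-TZVP//B3LYP-D3(BJ)/def2-SVP in the gas phase came out 5.6 kcal/mol too low.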